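Start with the groups at the reacting atoms, as they stand in `C[C:2](c1ccccc1)=[N+:9]=[N-:1].N#C[C:4]#[CH:5]>>C[C@:2]1(c2ccccc2)[N:9]=[N:1][CH:5]=[C:4]1C#N`. As drawn, from left to right, this step is a 1,3-dipolar cycloaddition of a diazo compound to an alkyne. The diazo compound is `C[C:2](c1ccccc1)=[N+:9]=[N-:1]`. Its carbon C2 carries a methyl group and a phenyl ring and has no hydrogen, and both of these groups stand directly next to the reacting carbon. The third thing on C2 is the diazo unit, a chain of two nitrogens. N9 is bonded to C2 and carries the formal positive charge; N1 is the open end of the chain and carries the formal negative charge. The partner is the alkyne `N#C[C:4]#[CH:5]`, a small molecule with three carbons and one nitrogen. Its reacting carbons are C4 and C5, joined by the triple bond. C4 carries the cyano group, and C5 is the end of the alkyne and carries one hydrogen. Nothing else sits on either carbon.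

Two bonds form in this step. C2-C4 forms between the diazo carbon and the carbon with the cyano group, and N1-C5 forms between the end nitrogen and the carbon with the hydrogen. C2-N9 drops to a single bond, and C4-C5 drops to a double bond. The link between N9 and N1 is drawn double on both sides of the arrow, and the drawn product has no formal charges. That product is `C[C@:2]1(c2ccccc2)[N:9]=[N:1][CH:5]=[C:4]1C#N`, with a new five-membered ring. C2 now bears four different groups, the methyl group, the phenyl ring, N9 and C4, and is drawn as one of its two mirror forms.

Gas phase, electronic energies, barriers from the separated molecules; the geometries come from B3LYP-D3(BJ)/def2-SVP. The barrier of this step: 5.8 kcal/mol at B3LYP-D3(BJ)/def2-SVP; 8.8 kcal/mol at ωB97M-V/def2-TZVP; the move, +3.0 kcal/mol. For that change the class's median is +3.7 kcal/mol over 226 steps computed alike; eight of ten lie between +2.8 kcal/mol and +6.4 kcal/mol; this step lies inside that span. A next step of this class computed alike: its barrier at B3LYP-D3(BJ)/def2-SVP plus the class's median, give or take 2.7 kcal/mol, is what to expect at ωB97M-V/def2-TZVP: it held in eight of ten or more of these steps. On this step itself 5.8 kcal/mol with the median added gives 9.5 kcal/mol, 0.7 kcal/mol from the 8.8 kcal/mol at ωB97M-V/def2-TZVP: within that allowance.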